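Which bonds change between which labelled atoms in `c1ccc([C:8]#[N+:6][N-:5][CH:1]=[O:9])cc1>>c1ccc(-[c:8]2[o:9][cH:1][n:5][n:6]2)cc1`, and what sits at the reacting atoms as drawn?

On the left, a phenyl group sits on C8, and a triple bond joins C8 to N6, which bears the formal positive charge. N5, the neighbour of N6, bears the formal negative charge and links N6 to C1. C1 carries one hydrogen and a double bond to O9, which makes a formyl group on N5. The open chain runs through C8, N6, N5, C1 and O9, and its two end atoms, C8 and O9, are the reacting atoms. As drawn, from left to right, this step is a ring closure of an N-acyl nitrile imine to a 1,3,4-oxadiazole. The product has a five-membered ring of C8, O9, C1, N5 and N6, and none of its atoms bears a formal charge. C8-O9 forms as the new bond, and no bond breaks. C8-N6 drops to a double bond. C1-O9 drops to a single bond. N5-C1 rises to a double bond.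

The barriers told here are electronic energies, all at B3LYP-D3(BJ)/def2-SVP; every structure stays as optimised in the gas phase; a solvent model changes the energy alone; a barrier is counted from the reactant at its lowest located minimum. This step's barrier stands at 6.6 kcal/mol in the gas phase and at 7.3 kcal/mol in a conductor-like polarizable continuum model of toluene: a change of +0.7 kcal/mol. With 134 steps of this class counted, the shift of the barrier has +0.8 kcal/mol as its median and +0.3 kcal/mol to +1.0 kcal/mol as the span of eight in ten; this step is one of the counted; it lies within that span. If a further step of this class is in question, to get the barrier in the conductor-like model of toluene, add 0.8 kcal/mol to the one in the gas phase, the margin being 0.5 kcal/mol (so far does the span reach from its median); the margin takes up the spread of the shift: how near a continuum model comes to a real solvent is another matter; with 0.5 kcal/mol of margin on 0.8 kcal/mol, eight cases of ten share the sign of the shift, while its size runs from +0.3 kcal/mol to +1.0 kcal/mol. For the step at hand, 6.6 kcal/mol plus 0.8 kcal/mol gives 7.4 kcal/mol, while the conductor-like model of toluene gives 7.3 kcal/mol, a distance of 0.1 kcal/mol, inside the margin; without the 0.8 kcal/mol of the rule the gap is 0.7 kcal/mol.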